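At the reactant end of the path, before any bond has started to change, nothing joins the two ketenes. One is `FC=[C:3]=[O:9]`, the other `O=[C:8]=[CH:6]C(F)(F)F`. Each is a chain of three atoms held by two double bonds: a terminal oxygen, a central carbon and a terminal carbon that carries the substituents. In the fluorine-bearing ketene the central carbon is C3 and its oxygen is O9, while the terminal carbon on C3 bears one fluorine and one hydrogen and has no label. In the other ketene the central carbon is C8, whose oxygen has no label, and the terminal carbon is C6, which bears one hydrogen and a trifluoromethyl group. The whole step reads `FC=[C:3]=[O:9].O=[C:8]=[CH:6]C(F)(F)F>>O=[C:8]1[O:9]/[C:3](=C/F)[C@@H:6]1C(F)(F)F`.

As drawn, from left to right, this step is a [2+2] cycloaddition of two ketenes to a 4-alkylidene beta-lactone (the diketene type).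

Now follow the labelled atoms from left to right. C6 becomes bonded to C3, so the substituted terminal carbon of one ketene meets the central carbon of the other: C6-C3 forms. O9 becomes bonded to C8, so the oxygen of the fluorine-bearing ketene meets the central carbon of its partner: C8-O9 forms. C3 and O9 are already joined in one molecule, and C6 and C8 in the other, so the two new bonds close a ring. The product, `O=[C:8]1[O:9]/[C:3](=C/F)[C@@H:6]1C(F)(F)F`, has a four-membered ring made of C3, O9, C8 and C6. C3-O9 drops to a single bond. C6-C8 drops to a single bond. Neither pair of atoms comes apart.

Each labelled atom ends with a new set of neighbours. C3 carries single bonds to O9 and C6, and its double bond to the fluorine-bearing carbon stays, now outside the ring. C8 carries single bonds to O9 and C6, and its double bond to its own oxygen stays, also outside the ring. O9 is now the ring oxygen between C3 and C8. C6 carries four single bonds, to C3, C8, its hydrogen and the trifluoromethyl group, and it is the stereocentre of the drawn product. Of the substituents, the trifluoromethyl group sits directly on C6, and the fluorine sits on the carbon next to C3. C8 and O9 bear no substituent.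

At B3LYP-D3(BJ)/def2-SVP in the gas phase: electronic energies, counted from the complex of the two partners; a bond's progress is the share made of its change in Wiberg bond order between the path's two ends. 20.9 kcal/mol is the barrier, -32.5 kcal/mol the reaction energy. The saddle point in numbers: C6-C3 1.74 Å (bond order 0.62) and C8-O9 2.44 Å (bond order 0.13). The 251 steps of its class, computed alike, have a median of 33% for how far the two forming bonds have come at the saddle point, and eight of ten lie between 26% and 44%; here it is 38% on the mean: this step lies inside that span. Cut in two at their median reaction energy, -30.8 kcal/mol, these steps part so: the more downhill half has its saddle points at a median of 28%, the other half at 39%: in this class the bonds have come less far at the saddle points of the more downhill steps; this step is of the more downhill half. Beside two other classes computed alike, from the most downhill on, each with its median reaction energy and the median of how far the bonds have come at its saddle points: 222 steps of the kind a diimide reduction of an alkene: -71.4 kcal/mol, 21%; this step's own class, 251 steps: -30.8 kcal/mol, 33%; 408 steps of the kind a cheletropic loss of sulfur dioxide from a 3-sulfolene to a diene: +1.1 kcal/mol, 54%. In 97 of every 100 steps of this step's class the bond that stands in C6-C3's place is further along at the saddle point than the one in C8-O9's, in 0 the other way round; in 3 the two are level or no call can be made; in this step C6-C3 is the further along. On a next step of this step's class allow for 11 points to either side of the class's median: eight of ten or more of its steps lie within that; less far the more downhill that next step is. At the more reliable ωB97M-V/def2-TZVP the median reaction energy for the cheletropic loss of sulfur dioxide from a 3-sulfolene to a diene would be about +14 kcal/mol in place of +1.1 kcal/mol.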